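The bond to be made in `c1cc([N+:4]([CH-:8][CH:7]=[CH2:6])=[CH2:3])co1>>c1cc([N:4]2[CH:8]=[CH:7][CH2:6][CH2:3]2)co1` is C3-C6, no bond has to be broken outright, and three further bonds, C8-C7, N4-C3 and C7-C6, change their order. The step drawn here, read from left to right, is a 1,5-electrocyclisation of a C-vinyl azomethine ylide. The reactant `c1cc([N+:4]([CH-:8][CH:7]=[CH2:6])=[CH2:3])co1` carries a formal positive charge on N4 and a formal negative charge on C8, and it is neutral as a whole. N4 bears three carbon atoms: C3, joined to it by a double bond as drawn; C8, joined to it by a single bond; and a carbon of a furan ring, one that is not itself bonded to the ring oxygen. C3 is a methylene carbon and bears nothing beyond its two hydrogens. C8 bears one hydrogen and is bonded to C7, which also bears one hydrogen and is joined by a double bond to C6, a terminal methylene carbon. The atoms C3, N4, C8, C7 and C6 make up an open chain of five atoms with a methylene carbon at each end. Between those two ends C3-C6 forms. N4-C3 drops to a single bond, C7-C6 drops to a single bond, and C8-C7 rises to a double bond. The product `[CH:7]1=[CH:8][N:4](c2ccoc2)[CH2:3][CH2:6]1` has a new five-membered ring with one nitrogen in it, and it carries no formal charges. In that ring C3 and C6 each bear two hydrogens, C8 and C7 each bear one, and N4 bears the furan ring, which is drawn the same on both sides. Geometries from B3LYP-D3(BJ)/def2-SVP; on them electronic energies in the gas phase, barriers from the reactant at its lowest located minimum. The barrier of this step: 8.8 kcal/mol at B3LYP-D3(BJ)/def2-SVP; 7.0 kcal/mol at ωB97M-V/def2-TZVP; the move, -1.8 kcal/mol. Eight of ten of the 93 steps of its class computed alike show a move between -1.9 kcal/mol and -0.6 kcal/mol, with a median of -1.6 kcal/mol: this step lies inside that span. For a next step of this class computed alike: add the class's median to the barrier at B3LYP-D3(BJ)/def2-SVP and allow for 1.0 kcal/mol: in eight of ten or more of these steps the sum lay that near the barrier at ωB97M-V/def2-TZVP. This step's own sum, 7.2 kcal/mol, misses its barrier at ωB97M-V/def2-TZVP by 0.2 kcal/mol: within the allowance; with nothing added the two barriers lie 1.8 kcal/mol apart; this step is itself among the 93 steps counted.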